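What the forecaster could see were the structures and the bonds that change; what it could not see was any number of the calculation. The reaction, with its atoms labelled, runs `CCC[C:1]1=[CH:8][C@H:9]2[CH2:5][CH2:10][C@@H:7]1[C:2](C#N)=[C:4]2C#N>>CCC[c:1]1[cH:8][cH:9][c:4](C#N)[c:2](C#N)[cH:7]1.[CH2:5]=[CH2:10]`.

The step drawn here, read from left to right, is a retro-Diels-Alder loss of an alkene from a bicyclooctadiene to an arene.

What do the drawn structures hold? The reactant has a six-membered ring of C1, C8, C9, C4, C2 and C7, with one double bond between C8 and C1 and another between C2 and C4. The propyl group stands on C1, and one cyano group stands on each of C2 and C4. A two-carbon bridge of C5 and C10 joins C9 to C7. Each of these two bridgehead atoms carries one hydrogen and has three carbon neighbours: C7 is joined to C1, C2 and C10, and C9 to C8, C4 and C5. The bridge carbons carry two hydrogens each.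

Which bonds go? C9-C5 and C7-C10 break. The bridge leaves as ethylene, `C=C`, and the six ring atoms remain as the arene `CCCc1ccc(C#N)c(C#N)c1`, which carries the propyl group and both cyano groups.

What would a reader of these structures make of that? The forecaster reasoned that the arene ring and the extra molecule would give a strongly exothermic step. The forecaster argued that the forming arene ring would lower the cost of partly breaking the bonds, and it expected a barrier the lower for that. It reasoned that the transition state should come before the breaking bonds grow very long. It concluded that the transition state should be early. The forecaster reasoned that the propyl group would donate a little to the forming ring. It expected C7-C10 to be very slightly longer than C9-C5.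

Now the energies, beginning with the two ends of the step. Barriers are counted from the reactant at its lowest located minimum; unless something else is named they are given in enthalpy, in the gas phase, at ωB97M-V/def2-TZVP//B3LYP-D3(BJ)/def2-SVP. Between those two ends the calculation has a 3.6 kcal/mol reaction energy in enthalpy between the separate, relaxed molecules of the two sides at ωB97M-V/def2-TZVP//B3LYP-D3(BJ)/def2-SVP in the gas phase. The blind forecast of a strongly exothermic step does not hold at this level, where the step comes out endothermic.

How high is the climb between them? On the geometries optimised at B3LYP-D3(BJ)/def2-SVP, the saddle point's and those of the minima on both sides, the barrier in enthalpy above the reactant at its lowest located minimum in the gas phase comes to 28.8 kcal/mol at B3LYP-D3(BJ)/def2-SVP, 31.6 kcal/mol at M06-2X/def2-TZVP, 35.7 kcal/mol at ωB97X-D/6-311+G(d,p), 37.7 kcal/mol at ωB97X-D/def2-SVP and 34.7 kcal/mol at ωB97M-V/def2-TZVP. The blind forecast of 31.0 kcal/mol for the barrier in enthalpy above the reactant at its lowest located minimum at ωB97M-V/def2-TZVP//B3LYP-D3(BJ)/def2-SVP in the gas phase was 3.7 kcal/mol too low.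

Does a surrounding medium move that climb? Going from the gas phase to a conductor-like polarizable continuum model of acetonitrile at B3LYP-D3(BJ)/def2-SVP, in electronic energy, lowers the barrier, counted from the reactant at its lowest located minimum, by 1.2 kcal/mol. Going from the gas phase to the SMD (solvation model based on density) continuum model of acetonitrile at B3LYP-D3(BJ)/def2-SVP, in electronic energy, moves the barrier, counted from the reactant at its lowest located minimum, by 0.6 kcal/mol, which counts as about the same. Going from the gas phase to a conductor-like polarizable continuum model of toluene at B3LYP-D3(BJ)/def2-SVP, in electronic energy, moves the barrier, counted from the reactant at its lowest located minimum, by 0.6 kcal/mol, which counts as about the same. Going from the gas phase to the SMD (solvation model based on density) continuum model of toluene at B3LYP-D3(BJ)/def2-SVP, in electronic energy, moves the barrier, counted from the reactant at its lowest located minimum, by 0.1 kcal/mol, which counts as about the same.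

What do the two breaking bonds look like at the top of the climb? In the reactant the calculation has a C9-C5 distance of 1.57 Å at the reactant end of the path and a C7-C10 distance of 1.57 Å. The optimised transition state has a single imaginary frequency of 526i cm-1. This structure carries a C9-C5 distance of 2.13 Å at the transition state. The forecast of 2.19 Å for C9-C5 was 0.06 Å too long, which counts as a hit. The same structure carries a C7-C10 distance of 2.11 Å. The forecast of 2.22 Å for C7-C10 was 0.11 Å too long, which counts as a hit.

How do the remaining bonds of the skeleton stand at that point? The charges are IAO charges and the bond orders are of Wiberg's kind, in the IAO basis, at B3LYP-D3(BJ)/def2-SVP. The two bonds drawn double in the reactant ring come out with a C8-C1 bond order of 1.62 at the transition state and a C2-C4 bond order of 1.46. The ring bonds at C9 show a C9-C8 bond order of 1.21 and a C9-C4 bond order of 1.18. The ring bonds at C7 show a C1-C7 bond order of 1.18 and a C7-C2 bond order of 1.18. Between the two bridge carbons stands a C10-C5 bond order of 1.44.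

Where does the charge sit on the atoms of the breaking bonds? For the bridgehead atom the calculation has a charge of -0.11 e on C9 at the reactant end of the path, beside a charge of -0.09 e on C9 at the transition state. For the bridge carbon bonded to it the calculation has a charge of -0.23 e on C5 at the reactant end of the path, beside a charge of -0.27 e on C5 at the transition state.

Do the two breaking bonds move as a pair? The bond order of C9-C5 at the transition state, 0.45, and that of C7-C10, 0.46, are about the same. Along the path C9-C5 and C7-C10 change together, and along the path the bonds change in one stage. Of the stretching of the two breaking bonds in the imaginary mode, C9-C5 makes up 49%.

How far along the path is the transition state, then? C9-C5 stands at 53% of its change in bond order at the transition state, and C7-C10 stands at 52% of its change in bond order. The blind forecast that the transition state would be early does not hold: the transition state is central.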